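Study notes, one change on an azide plus alkyne step. The azide `COC(=O)[N:9]=[N+:3]=[N-:6]` carries a methoxycarbonyl group on N9. N6 is the bare terminal nitrogen, and N3 stands between them. The alkyne is `[CH:2]#[C:4]CC(=O)OC` in one member and `[CH:2]#[C:4]C(F)F` in the other. Both are terminal alkynes: C2 bears hydrogen, C4 bears the group that varies. Drawn out for the (methoxycarbonyl)methyl member, the reaction is `COC(=O)[N:9]=[N+:3]=[N-:6].COC(=O)C[C:4]#[CH:2]>>COC(=O)C[c:4]1[n:9](C(=O)OC)[n:3][n:6][cH:2]1`. Two bonds form, N9-C4 and N6-C2. The product is a five-membered ring of three nitrogens and two carbons.

The change sits directly on C4, a reacting atom. In one member a methylene joins C4 to an ester group; in the other, C4 carries a carbon with two fluorines and a hydrogen. C2 is one atom away from the change, and the azide is identical in both.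

Open questions. How high is each barrier? How long is the new bond at C4 in each transition state, and what happens at the other alkyne carbon? Where does charge stand on C4 and C2?

The setting, unless another is named: electronic energy, ωB97M-V/def2-TZVP//B3LYP-D3(BJ)/def2-SVP, the gas phase, with a barrier measured from the separated molecules. In the calculation, from the (methoxycarbonyl)methyl member to the difluoromethyl member the barrier in electronic energy above the separated molecules at ωB97M-V/def2-TZVP//B3LYP-D3(BJ)/def2-SVP in the gas phase goes up by 1.7 kcal/mol, from 17.6 kcal/mol to 19.3 kcal/mol.

Now the two transition states, beginning at the changed carbon. How long is N9-C4? Here N9-C4 at the transition state of the (methoxycarbonyl)methyl member, 2.24 Å, is longer than that bond at the transition state of the difluoromethyl member, 2.19 Å. Then the bond at the other alkyne carbon: N6-C2 at the transition state of the (methoxycarbonyl)methyl member, 2.11 Å, is shorter than that bond at the transition state of the difluoromethyl member, 2.15 Å. Inside each member, the pair of new bonds compares directly: N9-C4 at the transition state of the (methoxycarbonyl)methyl member, 2.24 Å, is longer than N6-C2, 2.11 Å. For the other member, N9-C4 at the transition state of the difluoromethyl member, 2.19 Å, is longer than N6-C2, 2.15 Å.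

The bond orders are of Wiberg's kind, in the IAO basis and the charges are IAO charges, at B3LYP-D3(BJ)/def2-SVP. On position along the path, the transition state is early in both members. Turning to the alkyne carbons, the charge on C4 at the transition state of the (methoxycarbonyl)methyl member, 0.04 e, is more positive than that at the transition state of the difluoromethyl member, -0.02 e. At the hydrogen-bearing end, the charge on C2 at the transition state of the (methoxycarbonyl)methyl member, -0.22 e, is more negative than that at the transition state of the difluoromethyl member, -0.18 e. On the azide side, the two members are about the same in the charge on N9 and the charge on N6, all at the transition state.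

Where does the step end? As computed, the reaction energy in electronic energy between the separate, relaxed molecules of the two sides at ωB97M-V/def2-TZVP//B3LYP-D3(BJ)/def2-SVP in the gas phase for the difluoromethyl member, -68.5 kcal/mol, is higher than that for the (methoxycarbonyl)methyl member, -69.6 kcal/mol. One more look at the pair of barriers: the barrier in electronic energy above the separated molecules at B3LYP-D3(BJ)/def2-SVP in the gas phase for the difluoromethyl member, 12.4 kcal/mol, is higher than that for the (methoxycarbonyl)methyl member, 10.2 kcal/mol.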